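The forecaster could see the two structures, the bonds that change, the level and the medium. It could see no computed length, bond order or energy. The step as drawn is `CC(C)(C)[C:5]1=[CH:7][CH:2]=[CH:4][C@@:1]1(C)[CH:6]=O>>CC(C)(C)[C:5]1=[C:1](C)[C@H:4]([CH:6]=O)[CH:2]=[CH:7]1`. As drawn, from left to right, this step is a [1,5]-sigmatropic shift of an acyl group around a cyclopentadiene ring.

The ring of the reactant holds five carbon atoms. C1 is its saturated member and carries a methyl group and the formyl group, bound through the formyl carbon C6. C5, next to C1, carries the tert-butyl group, and C4, on the other side of C1, carries a hydrogen. In the drawing C6-C1 breaks and C6-C4 forms, so the formyl group passes from C1 to its neighbour C4, which becomes the saturated ring member of the product. C1-C5 rises to a double bond and C2-C7 rises to a double bond; C4-C2 drops to a single bond and C7-C5 drops to a single bond. The methyl group stays on C1 and the tert-butyl group stays on C5. What the drawing leaves open is how long the two partial bonds are at the saddle point, how far the bonds have come there, and how high the barrier stands.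

The forecaster reasoned that the carbonyl carbon would bring a low-lying empty pi orbital that could overlap with C1 and C4 at once. It pictured a shallow bridging transition state with C6 roughly equidistant from the two ring carbons. Both partial bonds should be long, and C6-C1 should be marginally shorter than C6-C4. The forecaster judged that such a symmetric bridging structure would be central on the path. The same overlap was thought to stabilise the migrating carbon, and the barrier should be moderate.

The geometry comes next. The forming bond ends as C6-C4 at 1.53 Å at the product end of the path. The optimised saddle point has C6-C4 at 1.83 Å at the transition state. The forecast of 2.22 Å for C6-C4 came out 0.39 Å too long. Along the breaking bond the path starts from C6-C1 at 1.55 Å at the reactant end of the path, and the saddle point has C6-C1 at 1.85 Å at the transition state. The forecast of 2.12 Å for C6-C1 came out 0.27 Å too long.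

Bond orders and charges give a second description of the same structure. The charges are IAO charges and the bond orders are of Wiberg's kind, in the IAO basis, at B3LYP-D3(BJ)/def2-SVP. The two partial bonds show a bond order of 0.48 for C6-C4 at the transition state and a bond order of 0.45 for C6-C1. The ring adds a bond order of 1.26 for C1-C5 and a bond order of 1.44 for C2-C7. Beside them stand a bond order of 1.30 for C4-C2 and a bond order of 1.41 for C7-C5. For the migrating carbon the calculation has 0.27 e on C6 at the reactant end of the path and 0.26 e on C6 at the transition state. The carbon it leaves has -0.02 e on C1 at the reactant end of the path and 0.00 e on C1 at the transition state. The carbon that receives it has -0.15 e on C4 at the reactant end of the path and -0.15 e on C4 at the transition state.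

How far has each bond come? C6-C4 stands at 49% of its change in bond order, and C6-C1 stands at 52% of its change in bond order. On average the two forming and breaking bonds stand at 51% of their change in bond order. On the position of the saddle point along the path, the blind forecast that the transition state would be central holds: the saddle point is central. C6-C1 and C6-C4 are about equally far along at the transition state. Along the path C6-C1 and C6-C4 change together, and along the path the bonds change in one stage.

What remains is the energy of the step. What follows is free energy (harmonic, 1 M) at ωB97X-D/def2-TZVP on geometries from B3LYP-D3(BJ)/def2-SVP in the gas phase, with each barrier counted from the reactant at its lowest located minimum, wherever nothing else is named. Between its two ends the step has a reaction energy that comes to -1.1 kcal/mol in free energy (harmonic, 1 M) between the reactant and the product, each at its lowest located minimum at ωB97X-D/def2-TZVP//B3LYP-D3(BJ)/def2-SVP in the gas phase. The saddle point itself lies at a barrier of 13.8 kcal/mol in free energy (harmonic, 1 M) above the reactant at its lowest located minimum at ωB97X-D/def2-TZVP//B3LYP-D3(BJ)/def2-SVP in the gas phase. The blind forecast of 22.0 kcal/mol for the barrier in free energy (harmonic, 1 M) above the reactant at its lowest located minimum at ωB97X-D/def2-TZVP//B3LYP-D3(BJ)/def2-SVP in the gas phase came out 8.2 kcal/mol too high.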